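`C[C:8](C)=[S+:6][O-:9].CC(C)[C:4]#[CH:2]`

The ring in which the bonds change holds five atoms, C8, S6, O9, C4 and C2, and it is built from the two molecules on the left of this reaction: `C[C:8](C)=[S+:6][O-:9].CC(C)[C:4]#[CH:2]>>CC(C)[C:4]1=[CH:2][C:8](C)(C)[S:6][O:9]1`. The step drawn here, read from left to right, is a 1,3-dipolar cycloaddition of a sulfine (a thiocarbonyl oxide) to an alkyne. On the left stands the sulfine `C[C:8](C)=[S+:6][O-:9]`, a chain of three reacting atoms, C8, S6 and O9. C8 is double-bonded to S6 and carries two methyl groups, S6 bears the formal positive charge, and O9 bears the formal negative charge. Beside it stands the alkyne `[CH:2]#[C:4]C(C)C`, with its triple bond C2-C4 at the end of the chain: C2 carries a hydrogen and C4 carries an isopropyl group. On the right stands one neutral molecule, `CC(C)[C:4]1=[CH:2][C:8](C)(C)[S:6][O:9]1`. Two bonds are new on this side. C8-C2 forms between the carbon end of the sulfine and the hydrogen-bearing alkyne carbon. O9-C4 forms between the oxygen end of the sulfine and the isopropyl-bearing alkyne carbon. The alkyne could pair with the sulfine's two ends the other way round, but the drawing has this pairing alone. The double bond C8-S6 drops to a single bond, and the triple bond C2-C4 is a double bond on the product side. The formal charges on S6 and O9 are gone from the drawing. Both reaction energies are taken between the separate, relaxed molecules of the two sides, the reactant side's energy being taken off the product side's; the class is one in which two molecules become one; geometries, harmonic frequencies and energies are all computed at B3LYP-D3(BJ)/def2-SVP in the gas phase. This step's reaction energy is -60.9 kcal/mol in electronic energy and -56.6 kcal/mol with zero-point energy: a correction of +4.3 kcal/mol. The correction is a change in zero-point energy, the energy that every vibration keeps even at absolute zero: where two molecules join, part of their translation and rotation turns into new vibrations, which add to the product side's zero-point energy. Across all classes, over 22,029 computed steps in which two molecules become one (none larger than 28 non-hydrogen atoms), the correction has a median of +4.5 kcal/mol, and four in five lie between +3.4 kcal/mol and +5.6 kcal/mol; where no class is known, add 4.5 kcal/mol to the electronic reaction energy and keep a margin of 1.1 kcal/mol. That count is mostly of cycloadditions, though, and a whole class of any kind can lie outside its margin. Within the class, over 679 counted steps, the correction has its median at +4.3 kcal/mol; +3.8 kcal/mol to +4.8 kcal/mol holds four of five; the step told here stands inside that range. Knowing the class sharpens the estimate: add 4.3 kcal/mol to the electronic reaction energy of a further step to reach the one with zero-point energy, margin 0.5 kcal/mol, as far as that range reaches from the median; a margin here is on the correction alone, not on the reaction energy's own accuracy. This step by the coarser rule: -56.4 kcal/mol, against -56.6 kcal/mol from the calculation, a gap of 0.2 kcal/mol, inside that rule's margin of 1.1 kcal/mol. With the class's median, -60.9 kcal/mol plus 4.3 kcal/mol, the estimate for this step, -56.6 kcal/mol, meets the computed value to the tenth; on this step the class's rule is the closer of the two. A basis as small as def2-SVP describes oxidised sulfur poorly. On the same geometries the more reliable ωB97M-V/def2-TZVP gives this step an electronic reaction energy of -49.6 kcal/mol.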